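In `FC(F)[C:9]#[C:4][CH2:8][O:7][CH:1]=[CH2:3]>>FC(F)[C:9]([CH2:3][CH:1]=[O:7])=[C:4]=[CH2:8]` one new bond has to be made, C3-C9, and one old bond has to be broken, O7-C8. As drawn, from left to right, this step is a propargyl Claisen-type [3,3]-sigmatropic rearrangement to an allene. The starting material is an open-chain ether, and I read it from the oxygen outward. O7 carries two carbon arms. On one side sits a vinyl group: C1, with one hydrogen, is double-bonded to C3, a terminal methylene with two hydrogens. On the other side sits C8, a methylene with two hydrogens, and C8 is joined to C4 of a carbon-carbon triple bond. The other end of that alkyne, C9, bears the difluoromethyl group, a carbon with two fluorines and one hydrogen. C4 bears nothing beyond C8 and C9. The new bond joins C3, the vinyl end of the molecule, to C9, the alkyne carbon with the difluoromethyl group. At the saddle point the reacting atoms form a ring of six atoms, running C3, C1, O7, C8, C4, C9. In the same step, C1-O7 rises to a double bond, C3-C1 drops to a single bond, C8-C4 rises to a double bond, and C4-C9 drops from a triple to a double bond. The product `[CH2:8]=[C:4]=[C:9]([CH2:3][CH:1]=[O:7])C(F)F` is an aldehyde and an allene in one molecule: C1 bears the carbonyl oxygen O7 and its hydrogen, C3 is a methylene linking C1 to C9, C9 keeps the difluoromethyl group, and C8 is the terminal methylene of the allene. Gas phase, electronic energies, barriers from the reactant at its lowest located minimum; the geometries come from B3LYP-D3(BJ)/def2-SVP. The barrier of this step: 28.9 kcal/mol at M06-2X/def2-TZVP; 27.6 kcal/mol at ωB97M-V/def2-TZVP; the move, -1.3 kcal/mol. Eight of ten of the 112 steps of its class computed alike show a move between -1.8 kcal/mol and -0.9 kcal/mol, with a median of -1.2 kcal/mol: this step lies inside that span. In eight of ten or more of these steps the class's median, added to the barrier at M06-2X/def2-TZVP, gave the barrier at ωB97M-V/def2-TZVP to within 0.6 kcal/mol: on a next step of the class computed alike allow for that much. For this step too the sum came within the allowance: 27.7 kcal/mol, 0.1 kcal/mol from its barrier at ωB97M-V/def2-TZVP.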